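The forecaster thought at once of a diene and a tethered alkene. I write the drawing down: `N#CC/[C:3](=[CH:8]\COC[CH:1]=[CH2:6])[CH:9]=[CH2:2]>>N#CC[C:3]1=[CH:9][CH2:2][CH2:6][C@H:1]2COC[C@H:8]21`.

As drawn, from left to right, this step is an intramolecular Diels-Alder reaction.

I read the left side slowly. C2, C9, C3 and C8 make the diene. C3 bears a cyanomethyl group. C8 carries the tether: a methylene, an oxygen, a methylene. The tether ends at C1. C1 and C6 make the alkene, a terminal vinyl group. C2 and C6 are both terminal carbons.

Now the right side. Two bonds form, C8-C1 and C2-C6. The product has a six-membered carbon ring fused to a five-membered ring that holds the oxygen. In the drawing C3-C9 rises to a double bond, and C8-C3, C9-C2 and C1-C6 drop to single bonds. No bond of the cyano group changes in the drawing. Nothing changes at the oxygen either.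

I have three questions: how high, how long, and where on the path.

What should the barrier be? The forecaster reasoned that neither partner would bring a strong activating group. It reasoned that the cyanomethyl group would neither push nor pull strongly. It thought the short tether would force a nonideal approach. It reasoned that the ether oxygen would soften the cost of folding. It argued that the tether would save much of the entropic cost. It expected a barrier in the range typical of unactivated intramolecular cases.

And the new bonds? The forecaster reasoned that the tether would keep C1 close to C8. It expected C8-C1 to be the more advanced bond at the transition state. It expected C2-C6 to lag, since its two terminal carbons should have more freedom. It guessed a length for each of the two bonds. It pictured a transition state sitting centrally between reactant and product.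

I write those down and turn to the calculation. I fix the ground: the level is ωB97M-V/def2-TZVP//B3LYP-D3(BJ)/def2-SVP in the gas phase, the energies are given in free energy (low modes after Grimme, 1 M) and a barrier is counted from the reactant at its lowest located minimum, unless something else is named.

How high is the climb? The calculation gives a barrier of 27.2 kcal/mol above the reactant at its lowest located minimum, in free energy (low modes after Grimme, 1 M) at ωB97M-V/def2-TZVP//B3LYP-D3(BJ)/def2-SVP in the gas phase.

The blind forecast of 27.0 kcal/mol for the barrier in free energy (low modes after Grimme, 1 M) above the reactant at its lowest located minimum at ωB97M-V/def2-TZVP//B3LYP-D3(BJ)/def2-SVP in the gas phase proved 0.2 kcal/mol too low, which counts as a hit.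

What lies beyond the saddle point? Next comes a reaction energy that comes to -37.5 kcal/mol between the reactant and the product, each at its lowest located minimum, in free energy (low modes after Grimme, 1 M) at ωB97M-V/def2-TZVP//B3LYP-D3(BJ)/def2-SVP in the gas phase.

I go to the new bonds, one at a time. The optimised structure has C8-C1 measuring 2.23 Å at the transition state.

The forecast of 2.15 Å for C8-C1 proved 0.08 Å too short, which counts as a hit.

The path ends with C8-C1 measuring 1.56 Å at the product end of the path.

On to the other new bond. The saddle point has C2-C6 measuring 2.29 Å at the transition state.

The forecast of 2.35 Å for C2-C6 proved 0.06 Å too long, which counts as a hit.

The same path ends with C2-C6 measuring 1.54 Å at the product end of the path.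

Set side by side, C8-C1 at the transition state, 2.23 Å, is shorter than C2-C6, 2.29 Å.

A length is one ruler. Bond order is another. By bond order is meant the Wiberg bond order in the IAO basis, by charge the IAO charge, at B3LYP-D3(BJ)/def2-SVP.

How far have the new bonds come by that ruler? The bond order of C8-C1 at the transition state, 0.32, and that of C2-C6, 0.35, are about the same.

And the bonds of the diene and the alkene? The saddle point has a bond order of 1.33 for C3-C9 at the transition state. The other three carry a bond order of 1.48 for C8-C3, a bond order of 1.54 for C9-C2 and a bond order of 1.54 for C1-C6.

I check the charges at the two ends of the diene. One end has -0.15 e on C8 at the reactant end of the path, beside -0.13 e on C8 at the transition state. The other end has -0.27 e on C2 at the reactant end of the path, beside -0.25 e on C2 at the transition state.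

My third question remains: where on the path does the saddle point stand? The path runs in one stage. C8-C1 stands at 32% of its change in bond order at the transition state, and C2-C6 stands at 34% of its change in bond order. The two forming bonds show a synchronicity of 0.97 at the transition state. On average the two forming bonds stand at 33% of their change in bond order at the transition state.

The blind forecast that the transition state would be central does not hold: this is an early transition state.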